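In `C/[N+:3]([CH2-:5])=[CH:2]/C.CCC[C:4]#[C:1]C>>CCC[C:4]1=[C:1](C)[C@H:2](C)[N:3](C)[CH2:5]1` the bonds to be made are C2-C1 and C5-C4, and the links that give up multiple-bond character are C2-N3 and C1-C4.

The step drawn here, read from left to right, is a 1,3-dipolar cycloaddition of an azomethine ylide to an alkyne.

The ylide `[CH2-:5]/[N+:3](C)=[CH:2]\C` has N3 between C2 and C5, and N3 bears a formal positive charge and a methyl group. N3 is double-bonded to C2, which bears a hydrogen and a methyl group, and single-bonded to C5, a methylene end with a formal negative charge. The alkyne `C[C:1]#[C:4]CCC` has its triple bond between C1 and C4; C1 bears a methyl group and C4 a propyl chain. C2-C1 forms at one end of the ylide and C5-C4 forms at the other, and a new ring closes through C1, C2, N3, C5 and C4 in `CCC[C:4]1=[C:1](C)[C@H:2](C)[N:3](C)[CH2:5]1`. In this ring C2-N3 drops to a single bond and C1-C4 drops to a double bond. C2 is now a stereocentre, C5 a ring methylene, and N3 a neutral nitrogen.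

Both barriers start from the separated molecules; B3LYP-D3(BJ)/def2-SVP, gas phase, is the level of geometries, harmonic frequencies and energies alike; in this class two molecules meet at the saddle point. A barrier with zero-point energy is the electronic barrier plus the change in the energy that vibrations retain at absolute zero. A correction of +1.9 kcal/mol leads from this step's barrier of 2.0 kcal/mol in electronic energy to 3.9 kcal/mol with zero-point energy. 209 steps counted for the class: a median correction of +1.2 kcal/mol, four in five between +0.7 kcal/mol and +1.6 kcal/mol; this step's correction lies over that range. Adding 1.2 kcal/mol to the electronic barrier of each of these steps gave the one with zero-point energy to within 0.5 kcal/mol in at least four cases in five: the margin to keep. For this step the sum is 3.2 kcal/mol, the computed barrier 3.9 kcal/mol: a gap of 0.7 kcal/mol, outside the margin.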